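Start with what is drawn in `C[n:4]1[n:6][n:3][c:7](-c2ccccc2-c2ccccc2)[n:8]1>>C[N-:4][N+:8]#[C:7]c1ccccc1-c1ccccc1.[N:6]#[N:3]`: a methyl group sits on N4, and a biphenyl group sits on C7, attached through one of its rings, with the second phenyl ring on the carbon ortho to that attachment. The step drawn here, read from left to right, is a loss of dinitrogen from a 2,5-disubstituted tetrazole to a nitrile imine.

The reactant `C[n:4]1[n:6][n:3][c:7](-c2ccccc2-c2ccccc2)[n:8]1` is a five-membered ring of four nitrogens and one carbon. Going round it: N4, N6, N3, C7, N8, back to N4. N4 carries the methyl group and has N6 and N8 as ring neighbours. C7 carries the biphenyl group and has N3 and N8 as ring neighbours. N6, N3 and N8 carry no substituent, and the ring is drawn aromatic, with no formal charges. Worth noting: the two ring atoms with substituents are both bonded to N8.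

Two bonds break: C7-N3 and N4-N6. Each of the two substituted ring atoms loses one ring neighbour and keeps the other. C7 loses N3 and keeps N8; N4 loses N6 and keeps N8. N6 and N3 are adjacent in the ring, and these two breaks release them as one unit, `[N:6]#[N:3]`, with N6-N3 as the triple bond of dinitrogen. The other product is the open chain `C[N-:4][N+:8]#[C:7]c1ccccc1-c1ccccc1`: C7-N8 is a triple bond, N8 bears a formal positive charge, and N4 bears a formal negative charge. The reactant thus gives two product molecules, and the methyl and biphenyl groups stay on their atoms as drawn.

Geometries from B3LYP-D3(BJ)/def2-SVP; on them electronic energies in the gas phase, barriers from the reactant at its lowest located minimum. -0.5 kcal/mol: by so much this step's barrier moves from B3LYP/def2-SVP, 42.1 kcal/mol, to B3LYP-D3(BJ)/def2-SVP, 41.6 kcal/mol. Of its class 171 steps are computed alike: for them that move has a median of -0.1 kcal/mol, and eight of ten lie between -0.6 kcal/mol and +0.2 kcal/mol: this step lies inside that span. A small median move, -0.1 kcal/mol: what counts on a next step of this class computed alike is the allowance, 0.5 kcal/mol around the barrier at B3LYP/def2-SVP with the median added: it held in eight of ten or more of these steps. For this step too the sum came within the allowance: 42.0 kcal/mol, 0.4 kcal/mol from its barrier at B3LYP-D3(BJ)/def2-SVP; with nothing added the two barriers lie 0.5 kcal/mol apart; this step is one of the 171 steps counted.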